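What has to be known about a reaction before anything is claimed for it? Begin at the reactant end of the path, with the structures as drawn: `COC(=O)[C@H:7](C(C)C)[C:9](=O)[N:2]=[N+:5]=[N-:8]>>COC(=O)[C@H:7](C(C)C)[N:2]=[C:9]=O.[N:5]#[N:8]`. As drawn, from left to right, this step is a Curtius rearrangement.

The reactant is built around C7. C7 carries one hydrogen, an isopropyl group, a methyl ester group and the carbonyl carbon C9. C9 holds a doubly bonded oxygen and a single bond to N2, and N2 starts a chain of three nitrogens, N2, N5 and N8, with a formal plus charge on N5 and a formal minus charge on N8. Two molecules stand on the right of the arrow: `COC(=O)[C@@H](N=C=O)C(C)C` and `N#N`.

Compare the two sides atom by atom. C7 is joined to N2 on the right, so C7-N2 forms and C7-C9 breaks. N2-N5 breaks as well, and N5 and N8 end up as one molecule of their own. C9-N2 rises to a double bond. N5-N8 is drawn double on the left and triple on the right. C9 keeps its oxygen.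

What is open? The drawings say which bonds differ and nothing about the route between the two sides. Three questions need numbers. How high is the climb? Where on the path does the transition state lie? Do the bonds change together or one after the other? A sceptic takes none of these from a drawing.

Any number needs its terms. Here, the level is B3LYP-D3(BJ)/def2-SVP in the gas phase and the energies are given in electronic energy, unless something else is named; a barrier is counted from the minimum at the reactant end of the path. Also, bond orders are Wiberg bond orders in the IAO basis.

Three bonds are to be watched: C7-N2, C7-C9 and N2-N5. Where do these atoms stand near the start of the stretch in which the bonds change? In the calculation, at 1% of the stretch of the path in which the bonds change the electronic energy at B3LYP-D3(BJ)/def2-SVP in the gas phase is 12.1 kcal/mol above the minimum at the reactant end of the path, with C7-N2 at 2.39 Å (bond order 0.02), C7-C9 at 1.55 Å (0.92), N2-N5 at 1.39 Å (1.26).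

The next thing to look for is the top of the climb. Where does it lie? The transition state comes at 25% of the stretch of the path in which the bonds change. Judged by how far the bond changes have come, the transition state is early.

How high is it? The climb comes to a barrier of 34.4 kcal/mol in electronic energy above the minimum at the reactant end of the path at B3LYP-D3(BJ)/def2-SVP in the gas phase. Beside that stands a barrier of 26.5 kcal/mol in electronic energy above the minimum at the reactant end of the path at ωB97M-V/def2-TZVP//B3LYP-D3(BJ)/def2-SVP in the gas phase.

A careful reader then asks what the three bonds look like at that top. At 25% of the stretch of the path in which the bonds change the electronic energy at B3LYP-D3(BJ)/def2-SVP in the gas phase is 34.4 kcal/mol above the minimum at the reactant end of the path, with C7-N2 at 2.18 Å (bond order 0.16), C7-C9 at 1.61 Å (0.75), N2-N5 at 1.81 Å (0.47).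

That is a single point, and the question of order needs the whole path. Is there one stage along it, or several? Along the path the bonds change in one stage. Measured against N2-N5, what do the other two bonds do? Along the path C7-N2 lags behind N2-N5, and along the path C7-C9 lags behind N2-N5.

Where do C7-N2, C7-C9 and N2-N5 stand near the close of the stretch? On the computed path, at 99% of the stretch of the path in which the bonds change the electronic energy at B3LYP-D3(BJ)/def2-SVP in the gas phase is 24.4 kcal/mol below the minimum at the reactant end of the path, with C7-N2 at 1.51 Å (bond order 0.89), C7-C9 at 2.12 Å (0.05), N2-N5 at 2.76 Å (0.01). The point at 99% of that stretch is not the path's end: its energy stands 23.2 kcal/mol above the minimum at the product end of the path. The step as drawn carries a -47.6 kcal/mol reaction energy in electronic energy between the minima at the two ends of the path at B3LYP-D3(BJ)/def2-SVP in the gas phase. B3LYP-D3(BJ)/def2-SVP puts this step's reaction energy too high: on the same geometries ωB97M-V/def2-TZVP gives -55.9 kcal/mol.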